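`[H]/[N:4]=[C:3](\CCN)[O:6][CH3:2]`

As drawn, the imidate carbon C3 of the starting molecule carries three things: the methoxy oxygen O6, the nitrogen N4 joined to it by a double bond and bearing one hydrogen, and a chain of two methylene groups ending in a primary amine: `[H]/[N:4]=[C:3](\CCN)[O:6][CH3:2]>>NCC[C:3]([NH:4][CH3:2])=[O:6]`. The bonds that change in this step: a carbon-nitrogen bond forms, a carbon-oxygen bond breaks, a carbon-oxygen single bond becomes a double bond and a carbon-nitrogen double bond becomes a single bond; the members of its class, steps that start from one molecule, drawn from two public data sets and recomputed here, share this pattern. Of a structure only the changing bonds, and which of them have an atom in common, decide on membership; 9 non-hydrogen atoms is the largest member's size.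

The starting molecule is a methyl imidate, and both structures are neutral, with no formal charge on any atom. They are isomers, with a single molecule on each side of the arrow. O6 is bonded to C3 and to the methyl carbon C2, and C2 bears three hydrogens. The methyl group passes from oxygen to nitrogen within the one molecule: C2-O6 breaks and C2-N4 forms. C3-O6 rises to a double bond, and N4-C3 drops to a single bond. At the saddle point the reacting atoms C2, O6, C3 and N4 form a ring of four atoms. The product is a secondary amide, with O6 now the carbonyl oxygen on C3 and N4 bearing the methyl group C2 beside its hydrogen.

Geometries from B3LYP-D3(BJ)/def2-SVP; on them electronic energies in the gas phase, barriers from the minimum at the reactant end of the path. This step's barrier reads 63.0 kcal/mol at M06-2X/def2-TZVP and 58.4 kcal/mol at ωB97M-V/def2-TZVP, a move by -4.6 kcal/mol. Of its class 50 steps are computed alike: for them that move has a median of -2.9 kcal/mol, and eight of ten lie between -4.6 kcal/mol and -2.2 kcal/mol: this step lies at the lower edge of that span. The barrier at ωB97M-V/def2-TZVP of a next step computed alike is estimated by its barrier at M06-2X/def2-TZVP with the class's median added, give or take 1.7 kcal/mol: it held in eight of ten or more of these steps. With nothing added this step's barriers at M06-2X/def2-TZVP and at ωB97M-V/def2-TZVP lie 4.6 kcal/mol apart; the sum with the median, 60.1 kcal/mol, is 1.7 kcal/mol off, within the allowance. This step is itself among the 50 steps counted.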